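In `Clc1ccccc1-c1cccc([C:10]2=[CH:4][C:8](=[O:7])[C:5](=[O:3])[O:6]2)c1>>Clc1ccccc1-c1cccc([C:10]([CH:4]=[C:8]=[O:7])=[O:6])c1.[C-:5]#[O+:3]` two bonds have to break, O6-C5 and C5-C8, and none has to be made. The step drawn here, read from left to right, is a loss of carbon monoxide from a furan-2,3-dione to an alpha-oxoketene. The reactant `[O:7]=[C:8]1[CH:4]=[C:10](c2cccc(-c3ccccc3Cl)c2)[O:6][C:5]1=[O:3]` is a five-membered ring of C10, C4, C8, C5 and O6. O6 is the one ring oxygen, bonded to C10 and C5. C5 and C8 are neighbours, and each is a carbonyl carbon: C5 carries O3 and C8 carries O7. C4 bears a single hydrogen and is drawn double to C10. C10 carries an aryl group, a benzene ring with a second benzene ring meta to C10; this second ring has a chlorine on the carbon next to the link between the two rings. C5 and O3 leave as `[C-:5]#[O+:3]`, with a formal minus charge on C5 and a formal plus charge on O3; the C5-O3 bond is drawn double in the ring and triple in this product. The other product, `[O:7]=[C:8]=[CH:4][C:10](=[O:6])c1cccc(-c2ccccc2Cl)c1`, is an open chain. In it O6-C10 rises to a double bond, and C10 is a ketone carbon bearing the aryl group and C4. C4-C10 drops to a single bond. C8-C4 rises to a double bond, and C8 has just two neighbours, C4 and O7, the ketene end of the chain. One level serves throughout, B3LYP-D3(BJ)/def2-SVP, and the energies are electronic; barriers are heights above the reactant at its lowest located minimum; the structures are the gas-phase ones throughout, and a solvent model is laid on them in single-point calculations. This step's barrier stands at 28.2 kcal/mol in the gas phase and at 31.7 kcal/mol in a conductor-like polarizable continuum model of acetonitrile, and the shift is +3.5 kcal/mol. Taking the 368 counted steps of the class together, the median shift of the barrier is +3.1 kcal/mol; eight of ten lie between +1.8 kcal/mol and +3.7 kcal/mol; this step is one of the counted; it lies within that span. Turning to a further step of this class, its barrier in the gas phase plus 3.1 kcal/mol stands for the one in the conductor-like model of acetonitrile, plus or minus 1.3 kcal/mol, the span's greatest distance from the median; the margin is on the shift alone, not on how true the continuum model is. This step's barrier by the rule is 28.2 kcal/mol plus 3.1 kcal/mol, which is 31.3 kcal/mol, beside 31.7 kcal/mol computed in the conductor-like model of acetonitrile; the gap, 0.4 kcal/mol, lies inside the margin; with nothing added the gap would be 3.5 kcal/mol.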